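`Oc1ccc([C@H:9]([CH2:5][CH:8]=[CH2:1])[CH:3]=[CH2:4])cc1>>Oc1ccc(/[CH:9]=[CH:3]/[CH2:4][CH2:1][CH:8]=[CH2:5])cc1`

`c1ccc(O[C@H:9]([CH2:5][CH:8]=[CH2:1])[CH:3]=[CH2:4])cc1>>c1ccc(O/[CH:9]=[CH:3]/[CH2:4][CH2:1][CH:8]=[CH2:5])cc1`

The two reactions shown share their class: either one, taken from left to right as drawn, is a Cope rearrangement.

Both members share one six-carbon chain on the left-hand side, running C1, C8, C5, C9, C3, C4, with double bonds at C1-C8 and C3-C4 and a single bond at C5-C9 in the middle. On the right-hand side of each reaction stands an open-chain diene, its atoms in the order C5, C8, C1, C4, C3, C9, with a double bond at each end. The new bond is C1-C4, a single bond joining the two ends of the old chain. C5-C9 breaks. C1-C8 drops to a single bond, and so does C3-C4. C8-C5 rises to a double bond, and C9-C3 rises to a double bond, drawn trans.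

The one group that is changed sits on C9, an atom whose bonds change, on both sides of the reaction. In the 4-hydroxyphenyl member, a carbon of the benzene ring is bonded to C9, and the hydroxyl group stands further off, on the ring carbon opposite. In the phenoxy member, an oxygen is bonded to C9, and that oxygen carries an unsubstituted phenyl ring. On the left-hand side, C9 carries this group, a hydrogen, C5 and C3; on the right-hand side, it carries the group, a hydrogen and the double bond to C3.

The level B3LYP-D3(BJ)/def2-SVP and the gas phase are common to the four reaction energies; a difference of 1.0 kcal/mol or less is too close to call; above that, the lower reaction energy is the more negative or less positive one; the four numbers rest on the structures optimised at B3LYP-D3(BJ)/def2-SVP, on which the harmonic frequencies are computed at the same level; either member's reaction energy is a difference between the reactant and the product, each at its lowest located minimum: right-hand side less left-hand side; the conditions behind a free energy are an ideal gas at 1 atm for each molecule, and 298.15 K.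

For the reaction energy in electronic energy the calculation returns -6.2 kcal/mol for the 4-hydroxyphenyl member and -2.4 kcal/mol for the phenoxy member: a difference of 3.8 kcal/mol, and the 4-hydroxyphenyl member lies lower.

The 4-hydroxyphenyl member has a reaction energy of -5.9 kcal/mol in free energy, the phenoxy member one of -2.7 kcal/mol; the difference comes to 3.2 kcal/mol, and the lower value belongs to the 4-hydroxyphenyl member.

Run the phenoxy member's reaction forwards and the 4-hydroxyphenyl member's backwards, on paper: the energy of that exchange is the phenoxy member's reaction energy less the 4-hydroxyphenyl member's.

As the kind of energy changes, the 4-hydroxyphenyl member's reaction energy shifts by +0.3 kcal/mol, the phenoxy member's by -0.3 kcal/mol; the difference was +3.8 kcal/mol and becomes +3.2 kcal/mol: a change of 0.6 kcal/mol.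

For 218 pairs from 172 reactions of the class, the median shift of a reaction energy is 0.6 kcal/mol in size, the median change of a difference 0.7 kcal/mol; eight in ten differences change by 1.1 kcal/mol or less; of 157 pairs with a lower member in electronic energy, that member is still the lower in free energy in 135, the other one in none, and the call is too close in 22; this pair is part of that count.

Given a further pair from this class, no correction is applied: the difference in electronic energy is taken over in free energy, and eight times out of ten that misses by 1.1 kcal/mol or less; the ranking is kept in 135 of 157 ranked pairs; single reaction energies are shifted no more than differences in this class: 0.6 kcal/mol against 0.7 kcal/mol in the median; what is measured is the change of the kind of energy, not the error of the harmonic treatment.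

Carried over unchanged, this pair's difference would be off by 0.6 kcal/mol, within the 1.1 kcal/mol allowed; the ranking is the same both times: the 4-hydroxyphenyl member lies lower in electronic energy and in free energy.

How often such an estimate holds was counted on some computed cases of the class; for further cases it may hold less often.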